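Look at the drawn reaction and read off the groups that sit on and next to its reacting atoms: `C/[N:9]=[C:6](\c1ccncc1)[O:7][c:8]1ccccc1>>C[N:9]([C:6](c1ccncc1)=[O:7])[c:8]1ccccc1`. As drawn, from left to right, this step is a Chapman rearrangement.

What do you have on the left? One molecule, `C/[N:9]=[C:6](/[O:7][c:8]1ccccc1)c1ccncc1`, with no partner beside it. Its centre is C6, a carbon with three neighbours: a double bond to N9, a single bond to O7, and a single bond to a pyridine ring. That ring is joined through the ring carbon opposite its own nitrogen, and none of its atoms carries a label. N9 bears one methyl group besides its double bond to C6. O7 links C6 to C8, and C8 is a carbon of a phenyl ring. You are looking at an aryl imidate: a phenyl group bound through oxygen to the carbon of a carbon-nitrogen double bond.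

Which atoms take part? Four of them: C8, O7, C6 and N9. They form a chain, with C8 bonded to O7, O7 to C6, and C6 to N9. C8 and N9 stand at the two ends of that chain, and on the left they share no bond.

What has to change? The C8-N9 bond forms and the C8-O7 bond breaks. O7-C6 rises to a double bond, and C6-N9 drops to a single bond. That makes one bond formed, one broken, and two that change their order.

And what is new on the right, in `C[N:9]([C:6](=[O:7])c1ccncc1)[c:8]1ccccc1`? It is an amide. O7 now bears C6 alone, through a double bond. N9 now bears three single bonds: to C6, to the methyl group, and to C8 of the intact phenyl ring.

Both barriers count from the reactant at its lowest located minimum, at B3LYP-D3(BJ)/def2-SVP, with geometries and harmonic frequencies of that level, as an ideal gas at 298.15 K and 1 atm; in this class one molecule passes through the saddle point. A Gibbs free energy of activation adds to the electronic barrier the changes in zero-point energy, thermal enthalpy and, times minus the temperature, entropy. This reaction's barrier: 40.6 kcal/mol in electronic energy, 40.0 kcal/mol in free energy; the correction is -0.6 kcal/mol. 127 reactions counted for the class: a median correction of -1.0 kcal/mol, four in five between -1.7 kcal/mol and -0.5 kcal/mol; here it lies inside that range. Taking 1.0 kcal/mol off the electronic barrier of each of these reactions gave the one in free energy to within 0.7 kcal/mol in at least four cases in five: the margin to keep. For this reaction the median correction gives 39.6 kcal/mol, the computed barrier 40.0 kcal/mol: a gap of 0.4 kcal/mol, inside the margin.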